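`N#CC[N:2]=[N+:6]=[N-:9].CC[C:8](C)=[CH2:1]`

Five atoms carry all the change: C1, N2, N6, N9 and C8. At the saddle point these reacting atoms form a ring of five. Three of them come from the azide `N#CCN=[N+]=[N-]`, whose labelled form is `N#CC[N:2]=[N+:6]=[N-:9]`. The other two are the carbons of the double bond in the alkene `C=C(C)CC`, labelled `CC[C:8](C)=[CH2:1]`.

Which atoms join? N2 is the azide nitrogen that bears the cyanomethyl group, and N9 is the terminal nitrogen with the formal negative charge. C1 is the methylene end of the alkene, and C8 holds a methyl and an ethyl group. N2-C1 forms and N9-C8 forms, two new bonds in the same step.

What happens to the bonds that were already there? In the drawn structures C1-C8 drops to a single bond, and N2-N6 drops to a single bond as well. The product is `CC[C@@:8]1(C)[CH2:1][N:2](CC#N)[N:6]=[N:9]1`, with C8 now a stereocentre bonded to four different neighbours.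

On which structures do the energies rest? The saddle point and the minima on both sides were optimised at one level, and every other level is a single point on those geometries. As for the convention, the level is B3LYP-D3(BJ)/def2-SVP in the gas phase and the energies are given in electronic energy, unless something else is named; a barrier is counted from the separated molecules.

How high is the barrier at the geometry's own level, and what do the other two levels give for the same saddle point? In the calculation, the barrier in electronic energy above the separated molecules in the gas phase, always with the saddle point and the minima on both sides as optimised at B3LYP-D3(BJ)/def2-SVP, comes to 13.0 kcal/mol at B3LYP-D3(BJ)/def2-SVP, 21.8 kcal/mol at M06-2X/def2-TZVP and 16.7 kcal/mol at PBE0-D3(BJ)/def2-TZVP.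

How much energy is set free once the ring has closed? At the level of the geometry the calculation finds a reaction energy of -32.6 kcal/mol in electronic energy between the separate, relaxed molecules of the two sides at B3LYP-D3(BJ)/def2-SVP in the gas phase. The single points yield a reaction energy of -32.3 kcal/mol in electronic energy between the separate, relaxed molecules of the two sides at M06-2X/def2-TZVP//B3LYP-D3(BJ)/def2-SVP in the gas phase. Beside it stands a reaction energy of -34.8 kcal/mol in electronic energy between the separate, relaxed molecules of the two sides at PBE0-D3(BJ)/def2-TZVP//B3LYP-D3(BJ)/def2-SVP in the gas phase.

By how much does each of the other levels differ from the geometry's own in the barrier? For one of them, set against B3LYP-D3(BJ)/def2-SVP, M06-2X/def2-TZVP//B3LYP-D3(BJ)/def2-SVP raises the barrier, counted from the separated molecules, by 8.8 kcal/mol, both in electronic energy in the gas phase. For the other, set against B3LYP-D3(BJ)/def2-SVP, PBE0-D3(BJ)/def2-TZVP//B3LYP-D3(BJ)/def2-SVP raises the barrier, counted from the separated molecules, by 3.6 kcal/mol, both in electronic energy in the gas phase.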